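Which groups sit on the reacting atoms? In `CC(C)C[c:5]1[n:2][n:4][cH:10][n:6][n:1]1.CO[C:3]#[CH:8]>>CO[C:3]1=[CH:8][C@@:5]2(CC(C)C)[N:2]=[N:4][C@@H:10]1[N:6]=[N:1]2`, an isobutyl group stands on C5 and a hydrogen on C10, while a methoxy group stands on C3 and a hydrogen on C8. As drawn, from left to right, this step is a Diels-Alder reaction of an azine with an alkyne.

What are the two molecules on the left? The azine `CC(C)C[c:5]1[n:2][n:4][cH:10][n:6][n:1]1` is a six-membered ring of four nitrogens and two carbons. Its atoms run C5, N2, N4, C10, N6, N1, which places C5 and C10 opposite each other, each with two nitrogen neighbours. The alkyne `[CH:8]#[C:3]OC` has a triple bond between C3 and C8, and its oxygen links C3 to a methyl group.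

What stands on the right? The product `CO[C:3]1=[CH:8][C@:5]2(CC(C)C)[N:1]=[N:6][C@H:10]1[N:4]=[N:2]2` is one bicyclic molecule with C5 and C10 as its bridgeheads. Three bridges of two atoms each join them: C8 and C3, N2 and N4, N1 and N6.

Which bonds are new, and which are gone? C5-C8 forms and C10-C3 forms, each joining a ring carbon to an alkyne carbon. No bond breaks as drawn. C8-C3 is a double bond in the product, as are N2-N4 and N1-N6. C5-N1, C5-N2, N6-C10 and N4-C10 are single bonds there, and C5 and C10 each carry four single bonds.

By reaction energy is meant the difference between the separate, relaxed molecules of the two sides; the energies are electronic, in the gas phase; the two levels differ in how the energy is computed, not in the structures: the geometries are those of B3LYP-D3(BJ)/def2-SVP.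

This step's reaction energy is -47.0 kcal/mol at B3LYP-D3(BJ)/def2-SVP and -41.2 kcal/mol at B3LYP-D3(BJ)/def2-TZVP: a shift of +5.8 kcal/mol.

Over 182 counted steps of this class, the shift has its median at +5.2 kcal/mol; +4.1 kcal/mol to +6.1 kcal/mol holds eight of ten; not among those counted, this step lies inside that span.

For a further step in this class, the class's rule gives that step's reaction energy at B3LYP-D3(BJ)/def2-TZVP as the one at B3LYP-D3(BJ)/def2-SVP plus 5.2 kcal/mol, give or take 1.1 kcal/mol, as far as that span reaches from the median; that margin is on the change of level alone.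

Worked on this step, -47.0 kcal/mol plus 5.2 kcal/mol makes -41.8 kcal/mol; at B3LYP-D3(BJ)/def2-TZVP the calculation gives -41.2 kcal/mol; the two values lie 0.6 kcal/mol apart, inside the margin; the rule aside, 5.8 kcal/mol separates the value at B3LYP-D3(BJ)/def2-SVP from the value at B3LYP-D3(BJ)/def2-TZVP.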